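`CC/[CH:2]=[N+:3](/C)[O-:4].C[C:6]#[C:7]Br`

The bonds change in a ring of five atoms at the saddle point: C2, N3 and O4 from the one molecule, C6 and C7 from the other. The first molecule is `CC/[CH:2]=[N+:3](/C)[O-:4]`, where C2 carries an ethyl group and a hydrogen, N3 carries a methyl group and the formal positive charge, and O4 carries the formal negative charge. The second is `C[C:6]#[C:7]Br`, with a methyl group on C6 and the bromine atom on C7.

Reading the drawn structures forward, the two ends of the three-atom unit meet the two carbons of the triple bond. C2-C7 forms and O4-C6 forms. C2-N3 drops to a single bond. The triple bond C7-C6 is a double bond in the product. What comes out is `CC[C@H:2]1[N:3](C)[O:4][C:6](C)=[C:7]1Br`, in which the bromine atom stands next to the carbon that bears the ethyl group, the methyl group of C6 stands next to the ring oxygen, and the formal charges are gone.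

That much anyone can draw. How high is the hill between the two sides, and how does the answer depend on the level that is asked? A word on conventions comes before any energy: the level is B3LYP-D3(BJ)/def2-SVP in the gas phase and the energies are given in electronic energy, unless something else is named; a barrier is counted from the separated molecules. All geometries, that of the saddle point and those of the minima on both sides, were optimised there, and every other level is a single point on these structures.

At the geometry's own level the calculation finds a 7.9 kcal/mol barrier in electronic energy above the separated molecules at B3LYP-D3(BJ)/def2-SVP in the gas phase. The step as a whole comes with a reaction energy of -54.8 kcal/mol in electronic energy between the separate, relaxed molecules of the two sides at B3LYP-D3(BJ)/def2-SVP in the gas phase.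

What does the next level say of the same saddle point? Here the result is a 10.9 kcal/mol barrier in electronic energy above the separated molecules at PBE0-D3(BJ)/def2-TZVP//B3LYP-D3(BJ)/def2-SVP in the gas phase. As for the shift, set against B3LYP-D3(BJ)/def2-SVP, PBE0-D3(BJ)/def2-TZVP//B3LYP-D3(BJ)/def2-SVP raises the barrier, counted from the separated molecules, by 3.1 kcal/mol, both in electronic energy in the gas phase. The two sides are separated by a reaction energy of -56.1 kcal/mol in electronic energy between the separate, relaxed molecules of the two sides at PBE0-D3(BJ)/def2-TZVP//B3LYP-D3(BJ)/def2-SVP in the gas phase.

Then come the last two levels, which share a name and differ in basis set. With the first of them the hill is an 11.3 kcal/mol barrier in electronic energy above the separated molecules at ωB97X-D/def2-SVP//B3LYP-D3(BJ)/def2-SVP in the gas phase. In the comparison, set against B3LYP-D3(BJ)/def2-SVP, ωB97X-D/def2-SVP//B3LYP-D3(BJ)/def2-SVP raises the barrier, counted from the separated molecules, by 3.4 kcal/mol, both in electronic energy in the gas phase. Alongside it stands a reaction energy of -59.3 kcal/mol in electronic energy between the separate, relaxed molecules of the two sides at ωB97X-D/def2-SVP//B3LYP-D3(BJ)/def2-SVP in the gas phase.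

With the second basis set one obtains a 15.4 kcal/mol barrier in electronic energy above the separated molecules at ωB97X-D/def2-TZVP//B3LYP-D3(BJ)/def2-SVP in the gas phase. For the whole step this means a reaction energy of -52.8 kcal/mol in electronic energy between the separate, relaxed molecules of the two sides at ωB97X-D/def2-TZVP//B3LYP-D3(BJ)/def2-SVP in the gas phase. And for the barrier, set against B3LYP-D3(BJ)/def2-SVP, ωB97X-D/def2-TZVP//B3LYP-D3(BJ)/def2-SVP raises the barrier, counted from the separated molecules, by 7.5 kcal/mol, both in electronic energy in the gas phase.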